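`C1CCC(C[CH2:5][N+:2]#[C-:1])C1>>C1CCC(C[CH2:5][C:1]#[N:2])C1`

`C1COC(C[CH2:5][N+:2]#[C-:1])O1>>C1COC(C[CH2:5][C:1]#[N:2])O1`

Read from left to right, both reactions drawn here are of one class: each is a rearrangement of an isocyanide to a nitrile.

Same in both: a two-carbon chain made of C5 and one unlabelled methylene, with the isocyano group bonded to C5 through N2 and C1 as the terminal atom. As drawn, N2 carries the formal plus charge and C1 the formal minus. In each reaction C5-C1 forms and C5-N2 breaks, while C1 and N2 stay joined to each other. What differs is the one group at the other end of the chain. The cyclopentyl member has an all-carbon ring of five atoms there. The 1,3-dioxolan-2-yl member has a five-membered ring with two oxygens, attached through the ring carbon between them. Either ring is bonded to the unlabelled methylene, so its attachment carbon lies two bonds from C5 and is neither a reacting atom nor a neighbour of one. Each product is a nitrile: the cyano group is bonded to C5 through C1, and N2 is now the terminal atom.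

All barriers here are electronic energies from one level, B3LYP-D3(BJ)/def2-SVP; either member's barrier starts from the reactant at its lowest located minimum; two barriers that lie 1.0 kcal/mol or less apart count as too close to call; no structure is optimised anew in the solvent model: the geometries are the gas-phase ones.

In the gas phase the barrier is 43.1 kcal/mol for the cyclopentyl member and 44.2 kcal/mol for the 1,3-dioxolan-2-yl member, a gap of 1.1 kcal/mol with the cyclopentyl member as the lower.

The barriers in a conductor-like polarizable continuum model of acetonitrile are 43.6 kcal/mol for the cyclopentyl member and 44.6 kcal/mol for the 1,3-dioxolan-2-yl member: 1.0 kcal/mol apart, and so too close to call.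

Between the gas phase and the conductor-like model of acetonitrile the two barriers move by +0.5 kcal/mol (the cyclopentyl member) and +0.4 kcal/mol (the 1,3-dioxolan-2-yl member); the gap, the 1,3-dioxolan-2-yl member's barrier less the cyclopentyl member's, goes from +1.1 kcal/mol to +1.0 kcal/mol: a move of 0.1 kcal/mol.

For the 134 pairs counted in this class, which 132 reactions make up, a gap moves by 0.2 kcal/mol in the median where a barrier moves by 0.5 kcal/mol (sizes alone), and by 0.4 kcal/mol or less in eight pairs of ten; among the 17 pairs with a called gap in the gas phase the order is the same in the conductor-like model of acetonitrile for 9, the other way round for none and too close to call for 8; this pair is one of those counted.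

Should a further pair of this class come up, the estimate of the gap in the conductor-like model of acetonitrile is the gap in the gas phase, to within 0.4 kcal/mol in eight cases of ten; the barriers themselves move at least twice as far: 0.5 kcal/mol in the median against 0.2 kcal/mol; the 0.4 kcal/mol comes from the spread of the gaps' moves and says nothing of the error of the continuum model.

Worked on this pair: a move of 0.1 kcal/mol, within the allowance of 0.4 kcal/mol; the pair's order, called in the gas phase, comes too close to call in the conductor-like model of acetonitrile.

How often such an estimate holds was counted on some computed cases of the class; for further cases it may hold less often.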